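`CC[N+:4](=[CH2:8])[O-:1].N#C/[CH:3]=[CH:7]\C#N>>CC[N:4]1[CH2:8][C@H:3](C#N)[C@H:7](C#N)[O:1]1`

`C1CC1[N+:4](=[CH2:8])[O-:1].N#C/[CH:3]=[CH:7]\C#N>>N#C[C@@H:3]1[CH2:8][N:4](C2CC2)[O:1][C@@H:7]1C#N`

Taken from left to right as drawn, each of the two reactions is a 1,3-dipolar cycloaddition of a nitrone to an alkene.

The single change between the two drawings is the group on N4: an ethyl group in the ethyl member, a cyclopropyl group in the cyclopropyl member. The left-hand side of each reaction holds two molecules. One is the nitrone, in which N4 bears a formal positive charge, a double bond to the methylene carbon C8 and a single bond to O1, and O1 bears a formal negative charge. The other is the alkene, with a double bond between C3 and C7 and one cyano group on each of these two carbons. The right-hand side holds one neutral molecule with a five-membered ring, made up of O1, N4, C8, C3 and C7 in that sequence. Two bonds are new there: C8-C3 and O1-C7. C8-N4 drops to a single bond, and C3-C7 drops to a single bond. The formal charges on N4 and O1 are gone. The varied group sits directly on an atom whose bonds change, on both sides: on the left-hand side on the positively charged N4 of the nitrone, on the right-hand side on the ring atom N4, between O1 and C8.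

Lower means more negative or less positive, and a lower member is named only where the two differ by more than 1.0 kcal/mol; a reaction energy is, for both members, the difference between the separate, relaxed molecules of the two sides, left-hand side subtracted from right-hand side; the level B3LYP-D3(BJ)/def2-SVP and electronic energy are common to the four reaction energies; reactants and products keep their gas-phase structures, and the solvent model is applied to these in a single-point calculation. Taken in the gas phase, the reaction energy is -24.4 kcal/mol in the ethyl member's case and -25.1 kcal/mol in the cyclopropyl member's; neither is named as the lower, since 0.7 kcal/mol is too close to call. In a conductor-like polarizable continuum model of acetonitrile the reaction energy of the ethyl member is -20.7 kcal/mol and that of the cyclopropyl member -22.8 kcal/mol; the two differ by 2.1 kcal/mol, with the cyclopropyl member the lower. The difference, the cyclopropyl member's reaction energy less the ethyl member's, is itself a reaction energy: that of a formal exchange, the cyclopropyl member's reaction run forwards and the ethyl member's run backwards. The step from the gas phase to the conductor-like model of acetonitrile changes the reaction energy of the ethyl member by +3.7 kcal/mol and that of the cyclopropyl member by +2.3 kcal/mol: the difference goes from -0.7 kcal/mol to -2.1 kcal/mol, a change of 1.4 kcal/mol. From 353 reactions of this class 286 pairs were formed and counted: a reaction energy shifts by 3.9 kcal/mol in the median, a difference by 0.7 kcal/mol (sizes only); eight in ten differences change by 1.4 kcal/mol at most; a lower member is named in the gas phase in 195 pairs; in the conductor-like model of acetonitrile that member stays lower in 161, gives way in none, and the call is too close in 34; the pairs counted for the class include this pair. On a further pair from this class, the difference in the gas phase serves as the estimate in the conductor-like model of acetonitrile, to within 1.4 kcal/mol eight times out of ten; the lower member stays the lower in 161 of 195 pairs that can be ranked; for a single reaction energy the median shift is 3.9 kcal/mol: at least twice a difference's 0.7 kcal/mol; whether the continuum model is right in itself, these counts do not say. For this pair the rule is off by 1.4 kcal/mol, a miss within the 1.4 kcal/mol that covers eight pairs in ten; in the gas phase no lower member can be named, while in the conductor-like model of acetonitrile the cyclopropyl member lies lower.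

How often such an estimate holds was counted on some computed cases of the class; for further cases it may hold less often.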